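Which bonds have to be made and broken in `Brc1ccc(-c2ccc[n:3][c:6]2[N:1]=[N+:8]=[N-:5])cc1>>Brc1ccc(-c2ccc[n:3]3[n:5][n:8][n:1][c:6]23)cc1`, and what allowance does its barrier call for?

The bond to be made is N3-N5, and none is broken: C6-N1, N1-N8 and N8-N5 stay in place, each with a change of order. The step drawn here, read from left to right, is an azide-tetrazole ring closure.

The reactant, `[N-:5]=[N+:8]=[N:1][c:6]1[n:3]cccc1-c1ccc(Br)cc1`, is a pyridine ring with two substituents on neighbouring carbons. C6 stands between the ring nitrogen N3 and the carbon that bears a para-bromophenyl group, and C6 itself carries the azide group. That group is a chain of three nitrogens: N1 is attached to C6, N8 is the central atom with a formal plus charge, and N5 is the terminal atom with a formal minus charge. As drawn, N1 and N8 share a double bond, and so do N8 and N5, while C6-N1 is a single bond. N3 has two ring neighbours, C6 and a carbon bearing hydrogen, and it carries no substituent. The remaining ring carbons, three in all, each bear a hydrogen.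

In the product, `Brc1ccc(-c2ccc[n:3]3[n:5][n:8][n:1][c:6]23)cc1`, the new N3-N5 bond closes a five-membered ring of N3, N5, N8, N1 and C6, fused to the pyridine ring at C6 and N3. This new ring holds four nitrogens and one carbon, and C6-N1 and N8-N5 are both bonds of it. N3 now has three neighbours, all within rings, and the formal charges of the azide group are gone.

Barriers from the reactant at its lowest located minimum, in electronic energy, in the gas phase, on geometries optimised at B3LYP-D3(BJ)/def2-SVP. +0.2 kcal/mol: by so much this step's barrier moves from B3LYP-D3(BJ)/def2-SVP, 19.4 kcal/mol, to ωB97M-V/def2-TZVP, 19.6 kcal/mol. The class's own record, 355 steps computed alike: a median move of -0.4 kcal/mol, eight of ten from -1.0 kcal/mol to +0.8 kcal/mol: this step lies inside that span. Between B3LYP-D3(BJ)/def2-SVP and ωB97M-V/def2-TZVP the class's median move is small, -0.4 kcal/mol: on a next step of this class computed alike it is the allowance that counts: 1.2 kcal/mol around the barrier at B3LYP-D3(BJ)/def2-SVP with the median added, as in eight of ten or more of these steps. This step's own sum, 19.0 kcal/mol, misses its barrier at ωB97M-V/def2-TZVP by 0.6 kcal/mol: within the allowance.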